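Student: Which bonds change in `CC(C)O[C:1]1=[CH:8][C@H:9]2O[C@@H:7]1[CH:2]=[CH:4]2>>CC(C)O[c:1]1[cH:8][cH:9]o[cH:7]1.[CH:4]#[CH:2]`, and how high is the barrier of this step?

Tutor: Two bonds have to break, C9-C4 and C7-C2, and the products show no bond between atoms that were unconnected in the reactant. Now read the reactant itself. Six carbons make up a six-membered ring, in the order C1, C8, C9, C4, C2, C7, and one oxygen bridges C7 and C9. That bridge closes two five-membered rings, each holding the oxygen. One of them holds C1 and C8, joined by a double bond, with the isopropoxy group on C1. The other holds C2 and C4, also joined by a double bond, each carrying one hydrogen.

Now cut the two bonds. C2 and C4 leave as a unit, drawn as acetylene, and C2-C4 is double in the reactant and triple in that product. What remains is the five-membered ring of the oxygen, C7, C1, C8 and C9: a furan with the isopropoxy group on C1. Draw that furan with localised bonds, and C9-C8 rises to a double bond, C1-C7 rises to a double bond, and C8-C1 drops to a single bond. Curly arrows keep the count. The pair of C9-C4 moves into C9-C8, the double-bond pair of C8-C1 moves into C1-C7, and the pair of C7-C2 moves into C2-C4. Three electron pairs run in a closed loop, with one molecule going in and two coming out.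

Energies are electronic, at B3LYP-D3(BJ)/def2-SVP; the barrier is counted from the minimum at the reactant end of the path; each number in a solvent rests on single points at the gas-phase geometries and is set against the gas phase; 0.5 kcal/mol or less counts as about the same. In the calculation, this step has a barrier of 38.8 kcal/mol in the gas phase. Acetonitrile raises the barrier by 0.2 kcal/mol in the conductor-like model and raises it by 1.2 kcal/mol in SMD: the first counts as about the same as in the gas phase. The oxygen bridge stays intact in this step, with both of its carbon-oxygen bonds drawn on each side of the arrow. Toluene raises the barrier by 0.1 kcal/mol in the conductor-like model and raises it by 1.6 kcal/mol in SMD: the first counts as about the same as in the gas phase. Between the two solvents in the conductor-like model the barrier differs by 0.1 kcal/mol, which counts as about the same. The isopropoxy group stays on C1 on both sides of the arrow. The charges are IAO charges. The labelled atoms are, as drawn, the ring carbons C1, C8, C9, C4, C2 and C7; C9-C4 and C7-C2 break at them, and C9-C8, C1-C7, C2-C4 and C8-C1 change their bond order. At the transition state the labelled atoms bear about as much charge, signs aside, as at the reactant end of the path. In every 100 steps computed alike whose labelled atoms bear about as much charge, signs aside, at the transition state, acetonitrile in the conductor-like model lowers the barrier in 51, raises it in 16 and leaves it about the same in 33: this step belongs to the 33 with about the same barrier; in SMD acetonitrile raises this step's barrier.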